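The step as drawn, `O[C@H:3]1[C@H:9]2[C@H]3C[C@@H:4]1[N:6]32>>O/[CH:3]=[CH:9]/[C@H]1C[CH:4]=[N:6]1`, carries a hydroxyl group on C3. A class means here the same pattern of bonds that form, break or change their order, between the same elements; its members are steps of two public data sets, computed anew.

What else sits at the reacting atoms? C3, C9 and C4 each bear one hydrogen. N6 bears none: it is a tertiary amine nitrogen with three ring bonds, one to C4, one to C9 and one to an unlabelled methine carbon. That methine carbon is also bonded to C9. A methylene carbon links the methine carbon to C4, and C4 is bonded to C3.

What kind of molecule is the reactant? `O[C@H:3]1[C@H:9]2[C@H]3C[C@@H:4]1[N:6]23` is a saturated tricyclic amine and a secondary alcohol. Its skeleton has a three-membered ring of C9, N6 and the methine carbon. It also has a four-membered ring of C3, C9, N6 and C4, and a second four-membered ring of N6, the methine carbon, the methylene carbon and C4.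

Which bonds change? C3-C4 breaks and C9-N6 breaks. C3-C9 rises to a double bond, and C4-N6 rises to a double bond. The reacting atoms form a ring of four atoms at the saddle point.

What is new in the product, `O/C=C/[C@H]1CC=N1`? Its one ring has four members: the methine carbon, the methylene carbon and the carbon and nitrogen of an imine. The hydroxyl group now stands on an alkene carbon, and the alkene is attached to the ring at the methine carbon.

Counted from the minimum at the reactant end of the path: electronic energies, gas phase, geometries from B3LYP-D3(BJ)/def2-SVP throughout. 51.8 kcal/mol at M06-2X/def2-TZVP, 49.4 kcal/mol at ωB97M-V/def2-TZVP: this step's barrier moves by -2.4 kcal/mol between the two. Eight of ten of the 85 steps of its class computed alike show a move between -0.3 kcal/mol and +1.7 kcal/mol, with a median of +0.6 kcal/mol: this step lies under the lower end of that span. In eight of ten or more of these steps the class's median, added to the barrier at M06-2X/def2-TZVP, gave the barrier at ωB97M-V/def2-TZVP to within 1.1 kcal/mol: on a next step of the class computed alike allow for that much. On this step itself 51.8 kcal/mol with the median added gives 52.4 kcal/mol, 3.0 kcal/mol from the 49.4 kcal/mol at ωB97M-V/def2-TZVP: outside that allowance; without the median added the miss is 2.4 kcal/mol; this step is itself among the 85 steps counted.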